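Student: When a paper quotes a barrier for this methoxy shift, how far does the number depend on the level that produced it?

Tutor: Let us begin with the bonds. In `C[O:7][C:1](=[O:5])[CH:9]=[C:4](C)C` the methoxy oxygen O7 is attached to the carbonyl carbon C1. In `C[O:7][C:4](C)(C)[CH:9]=[C:1]=[O:5]` it is attached to C4, the carbon that carries the two methyl groups. So C4-O7 forms and O7-C1 breaks. The carbons between them adjust as well. C4-C9 drops to a single bond, and C9-C1 rises to a double bond. C1 then holds two double bonds, one to C9 and one to O5. At the saddle point the reacting atoms C1, C9, C4 and O7 form a ring of four atoms, with O7 on its way from one end of the carbon chain to the other.

The saddle point and the minima on both sides of it were optimised at B3LYP-D3(BJ)/def2-SVP. The other two levels are single points on those same geometries. Now the open questions. How high is the climb to that four-membered ring? How much energy separates the two minima? How many kilocalories does each answer move when the level changes?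

A convention comes before any value: energies are given in electronic energy at B3LYP-D3(BJ)/def2-SVP in the gas phase, unless something else is named, and a barrier is counted from the minimum at the reactant end of the path.

For the climb, the calculation finds that on the geometries optimised at B3LYP-D3(BJ)/def2-SVP, the saddle point's and those of the minima on both sides, the barrier in electronic energy above the minimum at the reactant end of the path in the gas phase comes to 63.0 kcal/mol at M06-2X/def2-TZVP, 59.7 kcal/mol at ωB97M-V/def2-TZVP and 59.5 kcal/mol at B3LYP-D3(BJ)/def2-SVP.

Next, the energy between the two ends of the path. At the geometry's own level the calculation gives a reaction energy of 26.8 kcal/mol in electronic energy between the minima at the two ends of the path at B3LYP-D3(BJ)/def2-SVP in the gas phase. The single points of one functional give a reaction energy of 23.6 kcal/mol in electronic energy between the minima at the two ends of the path at M06-2X/def2-TZVP//B3LYP-D3(BJ)/def2-SVP in the gas phase. Those of the other functional give a reaction energy of 23.9 kcal/mol in electronic energy between the minima at the two ends of the path at ωB97M-V/def2-TZVP//B3LYP-D3(BJ)/def2-SVP in the gas phase.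

Now your question proper, the shifts of the barrier against the level of the geometry, one functional after the other. For this saddle point, going from B3LYP-D3(BJ)/def2-SVP to M06-2X/def2-TZVP//B3LYP-D3(BJ)/def2-SVP, in electronic energy in the gas phase, raises the barrier, counted from the minimum at the reactant end of the path, by 3.5 kcal/mol. With the second functional, going from B3LYP-D3(BJ)/def2-SVP to ωB97M-V/def2-TZVP//B3LYP-D3(BJ)/def2-SVP, in electronic energy in the gas phase, moves the barrier, counted from the minimum at the reactant end of the path, by 0.2 kcal/mol, which counts as about the same.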